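The forecaster thought at once of a cycloaddition in which a five-membered ring offers its two carbons next to the ring oxygen to a nitrogen-oxygen double bond. What has to be settled before anything else is who is who: partner A is `CO[c:6]1[cH:4][cH:3][cH:8]o1`, which bears C3, C4, C6 and C8, and partner B is `C[N:7]=[O:1]`, which bears O1 and N7. As drawn, C8-N7 forms and C6-O1 forms, the ring oxygen ends up as a bridge, and C6 carries the methoxy group throughout.

Which of the two contacts should be tighter at the saddle point? The forecaster reasoned that the methoxy group would push the electron density of the diene toward the far carbon C8. It reasoned that the empty orbital of the nitroso group would weigh more on nitrogen than on oxygen. From this the forecaster expected C8-N7 to be the tighter contact, and it expected C6-O1 to remain the wider one. How high should the climb be? The forecaster argued that a diene with such a substituent should react readily with a nitroso compound, while it expected the cost of disturbing the furan ring to keep the barrier from vanishing. Where along the path should the saddle point lie? The forecaster reasoned that charge transfer between the two molecules would bring the transition state close to the reactants, so it guessed an early one.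

Now the geometry has to be known. How close is nitrogen to carbon at the saddle point? The optimised structure has a C8-N7 distance of 1.83 Å at the transition state. On that distance, the forecast of 2.02 Å for C8-N7 came out 0.19 Å too long. And the oxygen end? There the calculation finds a C6-O1 distance of 2.17 Å. The forecast of 2.32 Å for C6-O1 came out 0.15 Å too long, which counts as a hit. The reacting atoms form a ring of six atoms at this exo saddle point, and the vibrational analysis shows a single imaginary frequency of 445i cm-1.

The next thing to be known is the height, and a height means nothing until its convention is fixed: energies are given in electronic energy at ωB97M-V/def2-TZVP//B3LYP-D3(BJ)/def2-SVP in the gas phase, unless something else is named, and a barrier is counted from the separated molecules. At the level of the geometry itself the calculation gives a barrier in electronic energy above the separated molecules at B3LYP-D3(BJ)/def2-SVP in the gas phase that comes to 9.7 kcal/mol. The single-point refinement yields a barrier in electronic energy above the separated molecules at ωB97M-V/def2-TZVP//B3LYP-D3(BJ)/def2-SVP in the gas phase that comes to 15.3 kcal/mol. For this quantity, the blind forecast of 11.0 kcal/mol for the barrier in electronic energy above the separated molecules at ωB97M-V/def2-TZVP//B3LYP-D3(BJ)/def2-SVP in the gas phase came out 4.3 kcal/mol too low. What is spent and what is returned on the way up? Bending the ring costs 23.8 kcal/mol of electronic energy to distort partner A into its transition-state shape at B3LYP-D3(BJ)/def2-SVP in the gas phase, the nitroso compound needs 8.3 kcal/mol of electronic energy to distort partner B into its transition-state shape at B3LYP-D3(BJ)/def2-SVP in the gas phase, and against these stands an electronic interaction energy of -22.3 kcal/mol between the two distorted partners at the transition state at B3LYP-D3(BJ)/def2-SVP in the gas phase.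

What remains is the position of the saddle point on the path, and lengths alone do not say how far a bond has come. A measure is needed, and here bond orders are Wiberg bond orders in the IAO basis and charges are IAO charges, at B3LYP-D3(BJ)/def2-SVP. By that measure, C8-N7 has covered 59% of the way to its product bond order at the transition state, and C6-O1 has covered 30% of the way to its product bond order. A single figure for both is also at hand: on average the two forming bonds stand at 45% of their change in bond order. Regarding where the saddle point lies, the blind forecast that the transition state would be early does not hold: the transition state is central.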